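Take nothing on trust and start at the reactant end of the path, with the drawn structures alone: `N#CC[C:5]#[N+:6][S-:4].CC[CH:2]=[C:7](C)C>>CC[C@H:2]1[S:4][N:6]=[C:5](CC#N)[C:7]1(C)C`.

What is S4 attached to? Only N6, and N6 is joined to C5 by a triple bond. C5 in turn carries a methylene group that bears a cyano group. The drawing puts a formal negative charge on S4 and a formal positive charge on N6. And the other molecule? C2 and C7 share a double bond, C2 bears an ethyl group and a hydrogen, and C7 bears two methyl groups.

The step drawn here, read from left to right, is a 1,3-dipolar cycloaddition of a nitrile sulfide to an alkene.

Which bonds does the drawing demand? Two bonds form, C5-C7 and S4-C2. C5-N6 drops to a double bond, and C7-C2 drops to a single bond. The drawn product holds a five-membered ring and carries neither formal charge. Is that enough to tell what happens between the two sides? A drawing gives no energies, so three things stay open. How high is the barrier? How many stages has the path? Where on it does the transition state lie?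

Any answer needs its terms fixed. Here energies are given in electronic energy at B3LYP-D3(BJ)/def2-SVP in the gas phase, unless something else is named, and a barrier is counted from the complex of the two partners. Also, by bond order is meant the Wiberg bond order in the IAO basis.

Start with the count: how many stages are there? The path has a single stage.

And where in that stretch of atoms on the move is the saddle point? The transition state comes at 28% of the stretch of the path in which the bonds change.

Does that place count as early or late? Judged by how far the bond changes have come, the transition state is early.

A claim like that deserves a check against the atoms, so look at C5-C7 and S4-C2: how do they stand at the highest point? In the calculation, at 28% of the stretch of the path in which the bonds change the electronic energy at B3LYP-D3(BJ)/def2-SVP in the gas phase is 13.0 kcal/mol above the complex of the two partners, with C5-C7 at 2.28 Å (bond order 0.26), S4-C2 at 2.86 Å (0.22).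

How high, then, is the barrier? The climb comes out as a barrier of 13.0 kcal/mol in electronic energy above the complex of the two partners at B3LYP-D3(BJ)/def2-SVP in the gas phase. Beside it stands a barrier of 16.4 kcal/mol in electronic energy above the complex of the two partners at ωB97M-V/def2-TZVP//B3LYP-D3(BJ)/def2-SVP in the gas phase.

Then to C5-C7 and S4-C2 again, well past the summit: what do they show? The calculation finds that at 99% of the stretch of the path in which the bonds change the electronic energy at B3LYP-D3(BJ)/def2-SVP in the gas phase is 29.0 kcal/mol below the complex of the two partners, with C5-C7 at 1.55 Å (bond order 0.94), S4-C2 at 2.15 Å (0.86). At 99% of that stretch the path is not yet at its end: the energy there lies 11.7 kcal/mol above the minimum at the product end of the path. The step has a reaction energy of -40.7 kcal/mol in electronic energy between the minima at the two ends of the path at B3LYP-D3(BJ)/def2-SVP in the gas phase. B3LYP-D3(BJ)/def2-SVP puts this step's reaction energy too high: on the same geometries ωB97M-V/def2-TZVP gives -51.2 kcal/mol.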